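Bonds to track in `CC(=O)OCc1cc[c:2]([N:1]=[N+:4]=[N-:5])[n:3]c1>>CC(=O)OCc1cc[c:2]2[n:1][n:4][n:5][n:3]2c1`: N3-N5 forms, and it is the one new bond; nothing in the drawing breaks outright. C2-N1 gains double-bond character. The azide chain N1, N4, N5 hangs on C2, and N3 is the ring neighbour of C2, so joining the terminal N5 to N3 closes a ring of five atoms: C2, N1, N4, N5, N3. That new ring shares C2 and N3 with the six-membered pyridine ring. As drawn, N4 carries a formal plus charge and N5 a formal minus; the product side is drawn with neither. The acetate ester on its methylene arm stands on the ring carbon opposite C2, and none of its bonds change.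

The step drawn here, read from left to right, is an azide-tetrazole ring closure.

Structures: the saddle point and the minima on both sides were optimised at B3LYP-D3(BJ)/def2-SVP, and every other level below is a single point on those structures. Open for me: how high is the barrier at each level, on which side of zero does the reaction energy land at each, and how large is each shift against the geometry's own level?

The level is B3LYP-D3(BJ)/def2-SVP in the gas phase and the energies are given in electronic energy, unless something else is named; a barrier is counted from the reactant at its lowest located minimum.

Ring closure costs a 20.6 kcal/mol barrier in electronic energy above the reactant at its lowest located minimum at B3LYP-D3(BJ)/def2-SVP in the gas phase. Between the two sides the calculation has a reaction energy of 1.6 kcal/mol in electronic energy between the separate, relaxed molecules of the two sides at B3LYP-D3(BJ)/def2-SVP in the gas phase.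

Now keep the functional and swap the basis set. One swap gives a 17.8 kcal/mol barrier in electronic energy above the reactant at its lowest located minimum at B3LYP-D3(BJ)/6-31G(d)//B3LYP-D3(BJ)/def2-SVP in the gas phase. Going from B3LYP-D3(BJ)/def2-SVP to B3LYP-D3(BJ)/6-31G(d)//B3LYP-D3(BJ)/def2-SVP, in electronic energy in the gas phase, lowers the barrier, counted from the reactant at its lowest located minimum, by 2.8 kcal/mol. For the two sides, that swap gives a reaction energy of -1.8 kcal/mol in electronic energy between the separate, relaxed molecules of the two sides at B3LYP-D3(BJ)/6-31G(d)//B3LYP-D3(BJ)/def2-SVP in the gas phase.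

The other swap comes to a 20.5 kcal/mol barrier in electronic energy above the reactant at its lowest located minimum at B3LYP-D3(BJ)/def2-TZVP//B3LYP-D3(BJ)/def2-SVP in the gas phase. Going from B3LYP-D3(BJ)/def2-SVP to B3LYP-D3(BJ)/def2-TZVP//B3LYP-D3(BJ)/def2-SVP, in electronic energy in the gas phase, moves the barrier, counted from the reactant at its lowest located minimum, by 0.1 kcal/mol, which counts as about the same. The two sides there stand at a reaction energy of 1.6 kcal/mol in electronic energy between the separate, relaxed molecules of the two sides at B3LYP-D3(BJ)/def2-TZVP//B3LYP-D3(BJ)/def2-SVP in the gas phase.

Next, a second functional on the same structures, in two basis sets. One basis set has a 22.6 kcal/mol barrier in electronic energy above the reactant at its lowest located minimum at M06-2X/6-311+G(d,p)//B3LYP-D3(BJ)/def2-SVP in the gas phase. Going from B3LYP-D3(BJ)/def2-SVP to M06-2X/6-311+G(d,p)//B3LYP-D3(BJ)/def2-SVP, in electronic energy in the gas phase, raises the barrier, counted from the reactant at its lowest located minimum, by 2.0 kcal/mol. Its two sides come with a reaction energy of -2.4 kcal/mol in electronic energy between the separate, relaxed molecules of the two sides at M06-2X/6-311+G(d,p)//B3LYP-D3(BJ)/def2-SVP in the gas phase.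

The other basis set has a 23.6 kcal/mol barrier in electronic energy above the reactant at its lowest located minimum at M06-2X/def2-TZVP//B3LYP-D3(BJ)/def2-SVP in the gas phase. Going from B3LYP-D3(BJ)/def2-SVP to M06-2X/def2-TZVP//B3LYP-D3(BJ)/def2-SVP, in electronic energy in the gas phase, raises the barrier, counted from the reactant at its lowest located minimum, by 3.0 kcal/mol. Its two sides come with a reaction energy of -2.0 kcal/mol in electronic energy between the separate, relaxed molecules of the two sides at M06-2X/def2-TZVP//B3LYP-D3(BJ)/def2-SVP in the gas phase.

One functional remains, in one basis set. My note for it is a 21.9 kcal/mol barrier in electronic energy above the reactant at its lowest located minimum at ωB97X-D/def2-TZVP//B3LYP-D3(BJ)/def2-SVP in the gas phase. Its two sides come with a reaction energy of -2.8 kcal/mol in electronic energy between the separate, relaxed molecules of the two sides at ωB97X-D/def2-TZVP//B3LYP-D3(BJ)/def2-SVP in the gas phase. Going from B3LYP-D3(BJ)/def2-SVP to ωB97X-D/def2-TZVP//B3LYP-D3(BJ)/def2-SVP, in electronic energy in the gas phase, raises the barrier, counted from the reactant at its lowest located minimum, by 1.3 kcal/mol.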